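`C=C[C:3](C(=O)OC)=[N+:2]=[N-:1].C[C:4]#[C:8]CO>>C=C[C@@:3]1(C(=O)OC)[N:2]=[N:1][C:8](CO)=[C:4]1C`

`C=C[C:3](C(=O)OC)=[N+:2]=[N-:1].CS[C:8]#[C:4]C>>C=C[C@@:3]1(C(=O)OC)[N:2]=[N:1][C:8](SC)=[C:4]1C`

The pair shown is made of two reactions of a single class: each time, from left to right as drawn, a 1,3-dipolar cycloaddition of a diazo compound to an alkyne.

The single change between the two reactions is the group on C8: a hydroxymethyl group, bonded through its carbon, in the hydroxymethyl member, and a methylthio group, bonded through its sulfur, in the methylthio member. On the left-hand side of each member stand two separate molecules. One is the diazo compound, identical in both: C3 carries an ethenyl group and a methyl ester group and is bonded to N2, which is bonded to N1. The other is an alkyne whose triple bond C4-C8 has a methyl group on C4 and the varied group on C8. On the right-hand side of each member stands one molecule, with a ring of five atoms: C3, N2, N1, C8 and C4. This right-hand side has two bonds that the left-hand side lacks, C3-C4 and N1-C8. No pair of atoms loses its bond entirely; C3-N2 drops to a single bond, and C4-C8 drops to a double bond. The formal charges on N2 and N1 are gone. On both sides the varied group sits directly on C8, an atom whose bonds change: on the left an alkyne carbon, on the right the ring carbon that holds the new bond N1-C8.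

A difference of 1.0 kcal/mol or less is too close to call; above that, the lower reaction energy is the more negative or less positive one; only the level changes; the reaction energies stay electronic and in the gas phase; either member's reaction energy is a difference between the separate, relaxed molecules of the two sides: right-hand side less left-hand side; the structures of reactants and products were optimised once, at B3LYP-D3(BJ)/def2-SVP, and both levels use them.

At M06-2X/def2-TZVP the hydroxymethyl member shows a reaction energy of -37.6 kcal/mol, the methylthio member one of -36.2 kcal/mol; the two differ by 1.4 kcal/mol, with the hydroxymethyl member the lower.

For the reaction energy at ωB97M-V/def2-TZVP the calculation returns -44.2 kcal/mol for the hydroxymethyl member and -43.0 kcal/mol for the methylthio member; the two differ by 1.2 kcal/mol, with the hydroxymethyl member the lower.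

The difference, the methylthio member's reaction energy less the hydroxymethyl member's, is itself a reaction energy: that of a formal exchange, the methylthio member's reaction run forwards and the hydroxymethyl member's run backwards.

On going from M06-2X/def2-TZVP to ωB97M-V/def2-TZVP the reaction energy of the hydroxymethyl member shifts by -6.6 kcal/mol, the one of the methylthio member by -6.8 kcal/mol; the difference was +1.4 kcal/mol and becomes +1.2 kcal/mol: a change of 0.2 kcal/mol.

For 566 counted pairs from 491 reactions of the class, the median shift of a reaction energy is 5.2 kcal/mol in size, the median change of a difference 0.4 kcal/mol; eight in ten differences change by 0.7 kcal/mol or less; of 446 pairs with a lower member at M06-2X/def2-TZVP, that member is still the lower at ωB97M-V/def2-TZVP in 436, the other one in none, and the call is too close in 10; the pairs counted for the class include this pair.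

If a further pair from the class is to be judged, no correction is applied: the difference at M06-2X/def2-TZVP is taken over at ωB97M-V/def2-TZVP, and eight times out of ten that misses by 0.7 kcal/mol or less; the lower member stays the lower in 436 of 446 pairs that can be ranked; one reaction energy alone shifts by 5.2 kcal/mol in the median, at least double the 0.4 kcal/mol of a difference; the 0.7 kcal/mol reflects how the differences scatter, not how accurate either level is.

The rule, applied to this pair, misses by 0.2 kcal/mol, within the 0.7 kcal/mol allowed; and the hydroxymethyl member keeps the lower reaction energy from M06-2X/def2-TZVP to ωB97M-V/def2-TZVP.

How often such an estimate holds was counted on some computed cases of the class; for further cases it may hold less often.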